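`N#Cc1ccc([C:9]2=[CH:6][CH:5]=[CH:1][C@@H:3]2[SiH3:7])cc1>>N#Cc1ccc([C@@:9]2([SiH3:7])[CH:6]=[CH:5][CH:1]=[CH:3]2)cc1`

`F[C:9]1=[CH:6][CH:5]=[CH:1][C@H:3]1[SiH3:7]>>F[C@:9]1([SiH3:7])[CH:6]=[CH:5][CH:1]=[CH:3]1`

The two reactions drawn here belong to one class: read from left to right, each is a [1,5]-sigmatropic shift of a silyl group around a cyclopentadiene ring.

The one change between the two structures is the group on C9: a 4-cyanophenyl ring in the 4-cyanophenyl member, a fluorine atom in the fluoro member. Each starting molecule is a cyclopentadiene, a five-membered carbon ring running C9, C6, C5, C1, C3 and back to C9, with double bonds drawn between C9 and C6 and between C5 and C1. C3 is the one saturated ring carbon, and it carries a hydrogen and the silyl group, whose silicon is Si7. In both members the bond Si7-C9 forms and the bond Si7-C3 breaks. In the same step, C3-C1 and C6-C5 rise to double bonds, while C9-C6 and C5-C1 drop to single bonds. The changed group stands directly on C9, the atom that gains the bond to silicon, and C9 is the ring neighbour of C3, the atom that loses it. In the 4-cyanophenyl member the cyano group sits on the benzene ring, at the position opposite its link to C9. Each product is again a cyclopentadiene, now with double bonds between C6 and C5 and between C1 and C3. Its saturated ring carbon is C9, which holds the silyl group and the changed group, and C3 keeps its hydrogen.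

For either member a barrier is the height above the reactant at its lowest located minimum; every barrier below is computed at B3LYP-D3(BJ)/def2-SVP in the gas phase; two barriers that lie 1.0 kcal/mol or less apart count as too close to call; both kinds of energy are computed on one set of geometries, optimised at B3LYP-D3(BJ)/def2-SVP, with the harmonic frequencies from there; for the free energies every molecule counts as an ideal gas at 1 atm and 298.15 K.

In electronic energy the barrier is 17.4 kcal/mol for the 4-cyanophenyl member and 19.8 kcal/mol for the fluoro member; the 4-cyanophenyl member's is the lower by 2.4 kcal/mol.

The barriers in free energy are 17.5 kcal/mol for the 4-cyanophenyl member and 20.1 kcal/mol for the fluoro member: the two lie 2.6 kcal/mol apart, and the 4-cyanophenyl member has the lower barrier.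

Going from electronic energy to free energy, the barrier of the 4-cyanophenyl member moves by +0.1 kcal/mol, that of the fluoro member by +0.3 kcal/mol; taken as the fluoro member's barrier less the 4-cyanophenyl member's, the gap is +2.4 kcal/mol in electronic energy and +2.6 kcal/mol in free energy, a move of 0.2 kcal/mol.

Taking the counted pairs of the class together, 132 pairs of 107 reactions, 0.5 kcal/mol is the median size of a barrier's move and 0.3 kcal/mol that of a gap's; eight of ten gaps move by 0.6 kcal/mol or less; of the 98 pairs whose gap is called in electronic energy, the order in free energy is the same in 93, the reverse in none and too close to call in 5; this pair is one of those counted.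

Turning to a further pair of the class, carry the gap over from electronic energy to free energy unchanged and allow 0.6 kcal/mol, which covers eight cases of ten; against a gap's 0.3 kcal/mol, a barrier's own median move is 0.5 kcal/mol: more, but not twice as much; none of these numbers says how accurate the harmonic treatment is.

Worked on this pair: a move of 0.2 kcal/mol, within the allowance of 0.6 kcal/mol; and the order stands: the lower barrier is the 4-cyanophenyl member's in electronic energy and in free energy.

How often such an estimate holds was counted on some computed cases of the class; for further cases it may hold less often.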